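`CC(C)[N+:7]([BH-:9](C)C)=[CH2:3]`

H9-C3 has to be made and B9-H9 has to be broken in the reaction as drawn, `CC(C)[N+:7]([BH-:9](C)C)=[CH2:3]>>CC(C)[N:7]([B:9](C)C)[CH3:3]`. The step drawn here, read from left to right, is a hydride shift from boron to carbon in the Lewis adduct of a borane and an imine. The step starts from the Lewis adduct of the borane and the imine, and the B-N bond stays; the saddle point and the path are computed here for that adduct alone, in the gas phase. The left side is one molecule, `[CH2:3]=[N+:7]([BH-:9](C)C)C(C)C`, and the right side is one molecule, `C[B:9](C)[N:7]([CH3:3])C(C)C`. On the left, N7 carries a formal positive charge and B9 a formal negative charge, and C3 is a methylene end with two hydrogens, doubly bonded to N7. An isopropyl group stands on N7. B9 carries H9 and two methyl groups, and its bond to N7 brings it to four bonds; H9 is the one hydrogen on B9. On the right, both formal charges are gone. C3 now bears the former H9 as its third hydrogen and has become a methyl group on N7, and C3-N7 drops to a single bond. B9 has three bonds on this side, and N7 has three as well. In this class one molecule becomes another; for both reaction energies the reactant side's energy is taken off the product side's: a difference between the reactant and the product, each at its lowest located minimum; energies, geometries and harmonic frequencies alike come from B3LYP-D3(BJ)/def2-SVP, gas phase. The correction of this step is +1.4 kcal/mol: its reaction energy is -33.7 kcal/mol in electronic energy and -32.3 kcal/mol with zero-point energy. Zero-point energy is what vibrations hold even at absolute zero; no molecule is gained or lost here, so the correction reflects stiffer or softer vibrations, not more or fewer of them. Over all 14,077 computed steps in which one molecule becomes another, whatever their class, none larger than 26 non-hydrogen atoms, the median correction is 0.0 kcal/mol, four in five from -0.9 kcal/mol to +1.8 kcal/mol; for a step whose class is not counted, that gives: the electronic reaction energy as it stands, margin 1.8 kcal/mol. Counting this class alone, 90 steps give a median correction of +1.8 kcal/mol, four in five between +1.1 kcal/mol and +2.8 kcal/mol; the step told here stands inside that range. Knowing the class sharpens the estimate: add 1.8 kcal/mol to the electronic reaction energy of a further step to reach the one with zero-point energy, margin 1.0 kcal/mol (how far that range reaches from its median); what the margin covers is the correction's spread, not the error of a reaction energy. On this step the coarser rule adds nothing: -33.7 kcal/mol against -32.3 kcal/mol computed, 1.4 kcal/mol apart, inside the coarser rule's margin of 1.8 kcal/mol. The class's rule on this step: -33.7 kcal/mol plus 1.8 kcal/mol gives -31.9 kcal/mol, 0.4 kcal/mol from the computed -32.3 kcal/mol, inside the class's margin of 1.0 kcal/mol; here the class's rule comes nearer.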